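In `COC(OC)[S:8][OH:7]` the sulfur atom S8 carries two groups: a carbon bearing two methoxy groups, and the oxygen O7, which holds the hydrogen H7. In `[CH:1]#[CH:5]` the carbons C1 and C5 are joined by a triple bond, and each carries one hydrogen of its own. The reaction as drawn is `[CH:1]#[CH:5].COC(OC)[S:8][OH:7]>>COC(OC)[S@@:8]([CH:5]=[CH2:1])=[O:7]`. Reading the two sides against each other, C5-S8 forms, C1-H7 forms and O7-H7 breaks, while C1-C5 is drawn triple on the left and double on the right, and O7-S8 goes from single to double. O7 stands between S8 and H7, so one molecule of the acid supplies both ends of the addition. As drawn, from left to right, this step is a syn addition of a sulfenic acid to an alkyne over five centres, giving the vinyl sulfoxide.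

How high is the barrier of this step? How far does that height depend on the kind of energy quoted? And from which starting point is it counted? Unless something else is named, barriers are counted from the separated molecules and given in electronic energy, in the gas phase, at ωB97M-V/def2-TZVP//B3LYP-D3(BJ)/def2-SVP.

The count begins with the bare electronic energy, and on that footing the step has a barrier that comes to 13.0 kcal/mol above the separated molecules, in electronic energy at ωB97M-V/def2-TZVP//B3LYP-D3(BJ)/def2-SVP in the gas phase. Zero-point energy is the next kind on the way, and here the step has a barrier that comes to 11.9 kcal/mol above the separated molecules, in electronic energy with zero-point energy at ωB97M-V/def2-TZVP//B3LYP-D3(BJ)/def2-SVP in the gas phase. Enthalpy comes after it, with a barrier that comes to 10.8 kcal/mol above the separated molecules, in enthalpy at ωB97M-V/def2-TZVP//B3LYP-D3(BJ)/def2-SVP in the gas phase. Passing to free energy, the step presents a barrier that comes to 21.7 kcal/mol above the separated molecules, in free energy (harmonic, 1 atm) at ωB97M-V/def2-TZVP//B3LYP-D3(BJ)/def2-SVP in the gas phase. The same comparison can be made at the level of the geometry: at B3LYP-D3(BJ)/def2-SVP in the gas phase, free energy (harmonic, 1 atm) in place of electronic energy raises the barrier, counted from the separated molecules, by 8.7 kcal/mol.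

The vibrations of lowest frequency call for a choice of their own. The treatment of low modes after Grimme gives each vibration an entropy between that of a harmonic oscillator and that of a free rotor, the softer the vibration the closer to the rotor, while zero-point energy and enthalpy stay harmonic. With that treatment the step has a barrier that comes to 22.2 kcal/mol above the separated molecules, in free energy (low modes after Grimme, 1 atm) at ωB97M-V/def2-TZVP//B3LYP-D3(BJ)/def2-SVP in the gas phase. A further choice is the standard state. On the harmonic treatment, the other standard state gives a barrier that comes to 19.8 kcal/mol above the separated molecules, in free energy (harmonic, 1 M) at ωB97M-V/def2-TZVP//B3LYP-D3(BJ)/def2-SVP in the gas phase. On the treatment after Grimme, it gives a barrier that comes to 20.3 kcal/mol above the separated molecules, in free energy (low modes after Grimme, 1 M) at ωB97M-V/def2-TZVP//B3LYP-D3(BJ)/def2-SVP in the gas phase.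

All of these numbers start from the separated molecules. The acid and the alkyne also meet in a complex at the reactant end of the path, and that minimum is a starting point of its own. From this complex the step has a barrier that comes to 18.6 kcal/mol above the complex of the two partners, in electronic energy at ωB97M-V/def2-TZVP//B3LYP-D3(BJ)/def2-SVP in the gas phase. In free energy the same saddle point stands at a barrier that comes to 18.4 kcal/mol above the complex of the two partners, in free energy (harmonic, 1 M) at ωB97M-V/def2-TZVP//B3LYP-D3(BJ)/def2-SVP in the gas phase. The two starting points can be set side by side at the level of the geometry as well: counted from the complex of the two partners the barrier in electronic energy at B3LYP-D3(BJ)/def2-SVP in the gas phase is 8.1 kcal/mol higher than counted from the separated molecules. The depth of the complex is no sharp number here: in a double-zeta basis close partners borrow each other's basis functions, and that lowers both the complex and the transition state by a few kcal/mol against the separated molecules.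

Where does the step lead? The step has a reaction energy of -25.6 kcal/mol between the minima at the two ends of the path, in electronic energy at ωB97M-V/def2-TZVP//B3LYP-D3(BJ)/def2-SVP in the gas phase. The path has a reaction energy of -19.3 kcal/mol between the minima at the two ends of the path, in electronic energy at B3LYP-D3(BJ)/def2-SVP in the gas phase.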